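The two reactions as drawn are `FC(F)(F)c1ccc(/[CH:9]=[CH:6]/[CH2:1][SiH3:7])cc1>>FC(F)(F)c1ccc([C@@H:9]([CH:6]=[CH2:1])[SiH3:7])cc1` for the 4-(trifluoromethyl)phenyl member and `C1CCC(/[CH:9]=[CH:6]/[CH2:1][SiH3:7])C1>>C1CCC([C@@H:9]([SiH3:7])[CH:6]=[CH2:1])C1` for the cyclopentyl member. The pair shown is made of two reactions of a single class: from left to right as drawn, a 1,3-silyl shift of an allylsilane each time.

Both members share the same four reacting atoms: the silicon atom Si7 and the three-carbon chain C1, C6 and C9. On the left-hand side of each reaction stands the allylsilane, with Si7 on the methylene carbon C1 at one end of the chain and the double bond between C6 and C9 at the other. On the right-hand side stands its isomer, with Si7 on C9 and the double bond between C1 and C6, which leaves C1 as a terminal methylene end. The right-hand side has the Si7-C9 bond, which is absent on the left-hand side, and the Si7-C1 bond is gone. C6-C9 is a single bond on the right-hand side. The one group that is changed is the substituent on C9, which is a 4-(trifluoromethyl)phenyl ring in the 4-(trifluoromethyl)phenyl member and a cyclopentyl ring in the cyclopentyl member. Each is bonded through a ring carbon directly to C9, an atom whose bonds change, on both sides of the reaction. On the left-hand side, C9 bears this group as an alkene carbon; on the right-hand side, the same carbon bears both this group and Si7. In the aryl ring, the trifluoromethyl group stands further off, at the para position.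

Reactants and products keep their gas-phase structures, and the solvent model is applied to these in a single-point calculation; neither the kind of energy nor the level changes: each number is an electronic reaction energy at B3LYP-D3(BJ)/def2-SVP; a reaction energy is, for both members, the difference between the reactant and the product, each at its lowest located minimum, left-hand side subtracted from right-hand side; reaction energies are ranked with their signs, the more negative being the lower, and not ranked at 1.0 kcal/mol or less apart.

In the gas phase the 4-(trifluoromethyl)phenyl member shows a reaction energy of 6.5 kcal/mol, the cyclopentyl member one of 3.5 kcal/mol; the two differ by 3.0 kcal/mol, with the cyclopentyl member the lower.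

The reaction energies in a conductor-like polarizable continuum model of acetonitrile are 6.6 kcal/mol (the 4-(trifluoromethyl)phenyl member) and 3.4 kcal/mol (the cyclopentyl member): a difference of 3.2 kcal/mol, and the cyclopentyl member lies lower.

Run the cyclopentyl member's reaction forwards and the 4-(trifluoromethyl)phenyl member's backwards, on paper: the energy of that exchange is the cyclopentyl member's reaction energy less the 4-(trifluoromethyl)phenyl member's.

The shifts from the gas phase to the conductor-like model of acetonitrile are +0.1 kcal/mol (the 4-(trifluoromethyl)phenyl member) and -0.1 kcal/mol (the cyclopentyl member): the difference goes from -3.0 kcal/mol to -3.2 kcal/mol, a change of 0.2 kcal/mol.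

For this class the count runs over 241 pairs, which draw on 183 reactions: one reaction energy shifts by 0.1 kcal/mol and a pair's difference by 0.2 kcal/mol (median sizes); in eight pairs out of ten the difference changes by 0.5 kcal/mol at most; a lower member can be named in the gas phase in 133 pairs: in the conductor-like model of acetonitrile the same member is lower in 122, the other in none, and the call is too close in 11; this pair is part of that count.

Given a further pair from this class, carry the difference in the gas phase over unchanged; eight times out of ten the difference in the conductor-like model of acetonitrile lies within 0.5 kcal/mol of that; in 122 of the 133 ranked pairs the lower member stays the same; in this class one reaction energy alone shifts no more than a difference changes: 0.1 kcal/mol against 0.2 kcal/mol in the median; the accuracy of the continuum model is not what these counts test.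

In this pair the difference changes by 0.2 kcal/mol, within the rule's 0.5 kcal/mol; in the gas phase as in the conductor-like model of acetonitrile, the lower reaction energy belongs to the cyclopentyl member.

How often such an estimate holds was counted on some computed cases of the class; for further cases it may hold less often.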